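`CC(C)(C)[C@@H:8]1[CH:4]=[CH:3][CH2:7][S@:2](=O)[O:6]1>>CC(C)(C)/[CH:8]=[CH:4]\[CH:3]=[CH2:7].O=[S:2]=[O:6]`

`O=[N+]([O-])c1cccc([C@H:8]2[CH:4]=[CH:3][CH2:7][S@@:2](=O)[O:6]2)c1>>O=[N+]([O-])c1cccc(/[CH:8]=[CH:4]\[CH:3]=[CH2:7])c1.O=[S:2]=[O:6]`

The two reactions drawn here belong to one class: read from left to right, each is a retro-hetero-Diels-Alder loss of sulfur dioxide from a sultine to a diene.

Same in both reactions: the six-membered ring, running C8, C4, C3, C7, S2, O6 and closed by the O6-C8 bond. C4 and C3 share the one ring double bond, and C7 is a methylene between C3 and S2. S2 also holds an unlabelled oxygen outside the ring, joined by a double bond. C8 has one hydrogen and the varied group.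

The bond changes are the same for the tert-butyl member and the 3-nitrophenyl member. C7-S2 breaks and C8-O6 breaks, so the ring opens in two places and S2 leaves with O6 and the outside oxygen. No new bond joins atoms that were apart. C3-C4 drops to a single bond. C7-C3 rises to a double bond, C4-C8 rises to a double bond, and O6-S2 rises to a double bond.

The one change between the reactions is the group on C8, an atom that loses a bond to O6. In the tert-butyl member, C8 carries a quaternary carbon with three methyl groups. In the 3-nitrophenyl member, C8 carries a benzene ring directly, with a nitro group meta to the point of attachment. The nitro nitrogen stands four bonds away from C8.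

Each reaction gives sulfur dioxide and a diene with the chain C7, C3, C4, C8, and the varied group stays on C8.

Both media use one set of geometries, optimised in the gas phase; all barriers here are electronic energies from one level, B3LYP-D3(BJ)/def2-SVP; both members' barriers are counted from the reactant at its lowest located minimum; a gap is called only where it is larger than 1.0 kcal/mol. Each member's transition state is the exo one; the endo paths are not compared here.

The tert-butyl member's barrier stands at 24.6 kcal/mol and the 3-nitrophenyl member's at 20.3 kcal/mol in the gas phase; between the two lies a gap of 4.3 kcal/mol, the 3-nitrophenyl member being the lower.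

The tert-butyl member comes to a barrier of 25.2 kcal/mol in a conductor-like polarizable continuum model of acetonitrile, the 3-nitrophenyl member to one of 21.6 kcal/mol: the 3-nitrophenyl member has the lower barrier, by 3.6 kcal/mol.

The change from the gas phase to the conductor-like model of acetonitrile moves the tert-butyl member's barrier by +0.6 kcal/mol and the 3-nitrophenyl member's by +1.3 kcal/mol; the 3-nitrophenyl member's barrier less the tert-butyl member's makes a gap of -4.3 kcal/mol before the change and of -3.6 kcal/mol after, a move of 0.7 kcal/mol.

For the 240 pairs counted in this class, which 221 reactions make up, 0.5 kcal/mol is the median size of a barrier's move and 0.3 kcal/mol that of a gap's; eight of ten gaps move by 0.7 kcal/mol or less; counted over the 117 pairs whose gap is called in the gas phase: the same order in the conductor-like model of acetonitrile in 109, the other order in none, too close to call in 8; this pair is among those counted.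

Where a further pair of the class comes in, the gap in the conductor-like model of acetonitrile is estimated as the gap in the gas phase, plus or minus 0.7 kcal/mol in eight cases of ten; a single barrier moves further, though by less than twice as much: 0.5 kcal/mol in the median against 0.3 kcal/mol; none of these numbers says how accurate the continuum model is.

Here the gap moves by 0.7 kcal/mol, which is within the allowance of 0.7 kcal/mol; the pair's order holds: the 3-nitrophenyl member has the lower barrier in the gas phase and in the conductor-like model of acetonitrile.

How often such an estimate holds was counted on some computed cases of the class; for further cases it may hold less often.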